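In `C[C:5]([CH3:1])=[CH:6][N-:3][N+:9]#[C:2]C(F)(F)F>>C[C:5](=[CH2:1])/[CH:6]=[N:3]\[N:9]=[CH:2]\C(F)(F)F`, C1 is one of two methyl carbons on C5, and the nitrile carbon C2 carries a trifluoromethyl group. As drawn, from left to right, this step is a [1,6] shift of hydrogen from a methyl group, cis to the dipole on the far carbon of the vinyl group, to the nitrile carbon of an N-vinyl nitrile imine, giving an azine. This shift is one of two rival steps of this nitrile imine, and this calculation does not show it to beat the other, ring closure to a 4H-pyrazole. The reactant, a nitrile imine, bears formal charges: plus on N9 and minus on N3. A triple bond joins C2 to its nitrogen neighbour, and N3 is bonded to C6, a carbon with one hydrogen and a double bond to C5. The product, an azine, bears no formal charge. H1 passes from C1 to C2: H1-C1 breaks and H1-C2 forms. C2 now holds the former H1 beside the trifluoromethyl group, and its bond to the neighbouring nitrogen is drawn double. With two hydrogens left, C1 is a methylene end, and C1-C5 rises to a double bond. C5-C6 drops to a single bond, and C6-N3 rises to a double bond. In the azine, C1, C5, C6, N3, N9 and C2 form an open chain of alternating double and single bonds. A reaction energy is the difference between the reactant and the product, each at its lowest located minimum; the energies are electronic, in the gas phase; the two levels differ in how the energy is computed, not in the structures: the geometries are those of B3LYP-D3(BJ)/def2-SVP. For this step the calculation gives a reaction energy of -20.3 kcal/mol at B3LYP-D3(BJ)/def2-SVP and of -20.5 kcal/mol at B3LYP-D3(BJ)/def2-TZVP; the shift is -0.2 kcal/mol. Among the 99 steps counted for this class, the same change of level shifts the reaction energy by -1.4 kcal/mol in the median, by -1.9 kcal/mol to -0.7 kcal/mol in eight of ten; among those counted, this step lies over that span. Given a further step of the class, take 1.4 kcal/mol off its reaction energy at B3LYP-D3(BJ)/def2-SVP to estimate the one at B3LYP-D3(BJ)/def2-TZVP; 0.7 kcal/mol is the margin, that span's farthest reach from its median; that margin is on the change of level alone. This step by the rule: -20.3 kcal/mol less 1.4 kcal/mol comes to -21.7 kcal/mol, where B3LYP-D3(BJ)/def2-TZVP gives -20.5 kcal/mol, a gap of 1.2 kcal/mol, outside the margin; without the median shift the two values lie 0.2 kcal/mol apart: on this step the rule widens the gap.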